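`[CH2:7]=[N+:4]=[N-:3].C[C:1]([N+](=O)[O-])=[CH2:8]>>C[C@@:1]1([N+](=O)[O-])[N:3]=[N:4][CH2:7][CH2:8]1`

`[CH2:7]=[N+:4]=[N-:3].COC[C:1](C)=[CH2:8]>>COC[C@:1]1(C)[N:3]=[N:4][CH2:7][CH2:8]1`

Each of the two reactions drawn here, read from left to right, is a 1,3-dipolar cycloaddition of a diazo compound to an alkene.

The single change between the two structures stands on C1 of the alkene: the nitro member has a nitro group there, bound through its nitrogen, and the methoxymethyl member has a methoxymethyl group, bound through its methylene carbon. This varied group sits directly on a reacting atom. In both members, C1 also bears a methyl group and is double-bonded to the methylene carbon C8. The other molecule in both members is diazomethane, with carbon C7, central nitrogen N4 and terminal nitrogen N3. Two bonds form, C7-C8 and N3-C1. C8-C1 drops to a single bond, and C7-N4 drops to a single bond. Each product is a cyclic azo compound whose ring holds the atoms C1, N3, N4, C7 and C8, with a double bond between N3 and N4. Its C1 carries the methyl group and the varied group.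

Two barriers that lie 1.0 kcal/mol or less apart count as too close to call; every barrier below is an electronic energy at B3LYP-D3(BJ)/def2-SVP; for either member a barrier is the height above the separated molecules; one set of geometries, from the gas phase, serves both media.

The nitro member comes to a barrier of 5.6 kcal/mol in the gas phase, the methoxymethyl member to one of 13.1 kcal/mol: the nitro member has the lower barrier, by 7.5 kcal/mol.

The nitro member's barrier stands at 3.5 kcal/mol and the methoxymethyl member's at 13.5 kcal/mol in a conductor-like polarizable continuum model of acetonitrile, a gap of 10.0 kcal/mol with the nitro member as the lower.

Going from the gas phase to the conductor-like model of acetonitrile, the barrier of the nitro member moves by -2.1 kcal/mol, that of the methoxymethyl member by +0.4 kcal/mol; the gap, the methoxymethyl member's barrier less the nitro member's, goes from +7.5 kcal/mol to +10.0 kcal/mol: a move of 2.5 kcal/mol.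

For the 122 pairs counted in this class, which 141 reactions make up, a single barrier moves by a median of 0.8 kcal/mol, the gap of a pair by a median of 0.5 kcal/mol, signs left aside; eight of ten gaps stay within 1.1 kcal/mol; counted over the 101 pairs whose gap is called in the gas phase: the same order in the conductor-like model of acetonitrile in 96, the other order in none, too close to call in 5; the count takes in this pair too.

Where a further pair of the class comes in, carry the gap over from the gas phase to the conductor-like model of acetonitrile unchanged and allow 1.1 kcal/mol, which covers eight cases of ten; a barrier by itself moves by 0.8 kcal/mol in the median, more than a gap (0.5 kcal/mol) but less than twice as far; what is counted is what the change of medium does to a pair's gap, not the error of the continuum model.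

With 2.5 kcal/mol, the move of this pair's gap lies beyond the allowance of 1.1 kcal/mol; the nitro member has the lower barrier in the gas phase and in the conductor-like model of acetonitrile alike: the order holds.

How often such an estimate holds was counted on some computed cases of the class; for further cases it may hold less often.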